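How high is the barrier of this step? I write the step down: `C[C:10]#[N+:9][N-:3]/[C:1](C)=[C:7](/C(=O)C(F)(F)F)[CH3:5]>>C/[CH:10]=[N:9]/[N:3]=[C:1](/C)[C:7](C(=O)C(F)(F)F)=[CH2:5]`.

As drawn, from left to right, this step is a [1,6] shift of hydrogen from a methyl group, cis to the dipole on the far carbon of the vinyl group, to the nitrile carbon of an N-vinyl nitrile imine, giving an azine.

This shift is one of two rival steps of this nitrile imine, and this calculation does not show it to beat the other, ring closure to a 4H-pyrazole.

I read the left side atom by atom. C10 carries a methyl group and sits in a triple bond to N9. N9 has the formal plus charge and N3 the formal minus charge. N3 is joined to C1. C1 carries a methyl group and a double bond to C7. C7 carries a carbonyl group with a trifluoromethyl group on it. C7 also holds C5, a methyl carbon, and H5 sits on C5.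

Now the right side. The former H5 stands on C10. I count the drawn changes. H5-C10 forms. H5-C5 breaks. C5-C7 rises to a double bond. C7-C1 drops to a single bond. C1-N3 rises to a double bond. N9-C10 goes from triple to double.

Questions stay open. How long are the two bonds to H5 at the saddle point? How far has each come? Does H5 carry charge across?

I start with the distances. The reactant has an H5-C5 distance of 1.10 Å at the reactant end of the path. The other side has an H5-C10 distance of 1.10 Å at the product end of the path. Between these ends, the optimised structure places H5-C10 at 1.37 Å and H5-C5 at 1.32 Å at the transition state.

Next I count progress. One convention comes in here: by bond order is meant the Wiberg bond order in the IAO basis, by charge the IAO charge, at B3LYP-D3(BJ)/def2-SVP. H5-C10 has made 45% of its change in bond order at the transition state, and H5-C5 has made 47% of its change in bond order. At the transition state, H5-C5 and H5-C10 are about equally far along.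

What about the heavy-atom chain? I find C5-C7 with a bond order of 1.26 at the transition state and C1-N3 with a bond order of 1.42. Then I check the other two bonds and find C7-C1 with a bond order of 1.30 and N9-C10 with a bond order of 2.02.

Where does this point lie between the two ends? The saddle point is central, and along the path the bonds change in one stage.

Now the charge question. The calculation has a charge of 0.12 e on H5 at the reactant end of the path and a charge of 0.12 e on H5 at the transition state. For the carbon that holds H5 on the left side, I read a charge of -0.40 e on C5 at the reactant end of the path and a charge of -0.32 e on C5 at the transition state.

I am ready for the height. Unless something else is named, barriers are counted from the minimum at the reactant end of the path and given in free energy (low modes after Grimme, 1 M), in the gas phase, at B3LYP-D3(BJ)/def2-TZVP//B3LYP-D3(BJ)/def2-SVP. For this step the calculation puts a barrier that comes to 20.0 kcal/mol above the minimum at the reactant end of the path, in free energy (low modes after Grimme, 1 M) at B3LYP-D3(BJ)/def2-TZVP//B3LYP-D3(BJ)/def2-SVP in the gas phase.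

Where does the step end? The path closes with a reaction energy that comes to -21.2 kcal/mol between the minima at the two ends of the path, in free energy (low modes after Grimme, 1 M) at B3LYP-D3(BJ)/def2-TZVP//B3LYP-D3(BJ)/def2-SVP in the gas phase.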